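Which bonds change in the step `C/[CH:2]=[S+:1]/[O-:8].C[C:7]#[C:5]Br>>C[C@@H:2]1[S:1][O:8][C:7](C)=[C:5]1Br`, and how high is its barrier?

The ring at the saddle point holds five atoms, S1, C2, C5, C7 and O8, and every bond that changes lies in it. Three of these atoms come from `C/[CH:2]=[S+:1]/[O-:8]`, a chain in which C2 carries a methyl group and one hydrogen and is doubly bonded to S1, while S1 is singly bonded to O8. S1 bears a formal plus charge and O8 a formal minus charge. The other two atoms come from `C[C:7]#[C:5]Br`, where C5 and C7 share a triple bond; C5 carries the bromine and C7 carries a methyl group.

The two ends of the chain are C2 and O8, and each of them meets one carbon of the triple bond. C2 meets C5, the carbon with the bromine, and O8 meets C7, the carbon with the methyl group. So C2-C5 forms, O8-C7 forms, and the ring closes in this one step. C2-S1 drops to a single bond, and C5-C7 drops to a double bond.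

The product `C[C:7]1=[C:5](Br)[C@H:2](C)[S:1][O:8]1` is drawn as a neutral five-membered ring with no formal charges. There, C2 has four single bonds, to S1, C5, its methyl carbon and its hydrogen, and it is drawn as a stereocentre. O8 is bonded to S1 and C7, and S1 is bonded to C2 and O8.

No structure was relaxed in a solvent: each number there rests on single points at the gas-phase geometries and is set against the gas phase; energies are electronic, at B3LYP-D3(BJ)/def2-SVP, the barrier counted from the complex of the two partners; 0.5 kcal/mol or less counts as about the same.

For this closure of the ring, the calculation gives a barrier of 17.6 kcal/mol in the gas phase.

For acetonitrile, the conductor-like model raises the barrier by 1.5 kcal/mol; SMD raises it by 0.6 kcal/mol.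

C5 keeps its bromine in the drawn product, and C7 keeps its methyl group.

For toluene, the conductor-like model raises the barrier by 0.7 kcal/mol; SMD raises it by 0.1 kcal/mol: the second counts as about the same as in the gas phase.

In the conductor-like model the barrier comes out 0.8 kcal/mol higher in acetonitrile than in toluene.

By charge is meant the IAO charge.

The labelled atoms are S1, C2 and O8 of the chain and C5 and C7 of the triple bond; at them C2-C5 and O8-C7 form, C2-S1 drops to a single bond, and C5-C7 drops to a double bond.

Signs aside, the labelled atoms bear 0.33 e less charge at the transition state than at the reactant end of the path.

Take 100 steps computed alike whose labelled atoms bear over 0.10 e less charge, signs aside, at the transition state: acetonitrile in the conductor-like model lowers the barrier in 30 of them, leaves it about the same in 35 and raises it in 35; this step is among the 35 with the higher barrier; in SMD acetonitrile raises this step's barrier. On the same geometries the more reliable ωB97M-V/def2-TZVP gives this step a gas-phase barrier of 24.8 kcal/mol.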